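In `CC[N+:6](=[CH2:4])[O-:7].FC(F)(F)[N:2]=[CH2:5]>>CC[N:6]1[CH2:4][CH2:5][N:2](C(F)(F)F)[O:7]1`, an ethyl group sits on N6 and a trifluoromethyl group on N2, and each of these two nitrogens carries a double bond to a methylene end, C4 and C5 respectively. As drawn, from left to right, this step is a 1,3-dipolar cycloaddition of a nitrone to an imine. This way round is one of two ways in which these two partners could add; calculation alone does not settle which way such partners take in an experiment. In `[CH2:4]=[N+:6]([O-:7])CC`, the three atoms C4, N6 and O7 make up the dipole: N6 carries a formal positive charge, and O7, joined to it by a single bond, carries a formal negative charge. In `[CH2:5]=[N:2]C(F)(F)F`, the reacting unit is the C5-N2 double bond, and the molecule is formally neutral. Two bonds form: C4-C5 links the two methylene carbons, and O7-N2 links the oxygen of the dipole to the imine nitrogen. C4-N6 drops to a single bond, and C5-N2 drops to a single bond. The product `CC[N:6]1[CH2:4][CH2:5][N:2](C(F)(F)F)[O:7]1` holds a new five-membered ring in which N6 and O7 are formally neutral, O7 is bonded to two nitrogens, N6 bears C4, O7 and the ethyl group, and N2 bears C5, O7 and the trifluoromethyl group. Geometries from B3LYP-D3(BJ)/def2-SVP; on them electronic energies in the gas phase, barriers from the separated molecules. The path computed for this step runs through the endo saddle point, though the exo one is lower in energy. This step's barrier reads 7.3 kcal/mol at B3LYP-D3(BJ)/def2-SVP and 14.8 kcal/mol at ωB97M-V/def2-TZVP, a move by +7.5 kcal/mol. The median move among 65 steps of its class computed alike is +3.3 kcal/mol; eight of ten moves range from +2.1 kcal/mol to +4.5 kcal/mol: this step lies over the upper end of that span. The barrier at ωB97M-V/def2-TZVP of a next step computed alike is estimated by its barrier at B3LYP-D3(BJ)/def2-SVP with the class's median added, give or take 1.2 kcal/mol: of the steps counted, eight of ten or more bear that out. The bare distance between this step's two barriers is 7.5 kcal/mol; counting the median in, the sum is 10.6 kcal/mol, the distance 4.2 kcal/mol: outside the allowance. This step is not among the 65 steps counted.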